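`C[C@H:6]1[O:2][C:3](=O)[CH2:7][CH:4]=[C:9]1c1ccccc1F`

C7-C3 breaks, C6-O2 breaks, and no new bond joins atoms that were apart in the reactant. C7-C4 rises to a double bond, C9-C6 rises to a double bond, O2-C3 rises to a double bond, and C4-C9 drops to a single bond.

The reactant, `C[C@H]1OC(=O)CC=C1c1ccccc1F`, is a six-membered cyclic ester with one carbon-carbon double bond in its ring. Read around the ring in the labelled form `C[C@H:6]1[O:2][C:3](=O)[CH2:7][CH:4]=[C:9]1c1ccccc1F`, O2 is the ring oxygen of the ester group and is joined to the carbonyl carbon C3. C3 carries the exocyclic oxygen and is joined to the methylene carbon C7. C7 is joined to C4, a ring carbon with one hydrogen. C4 is doubly bonded to C9, C9 is joined to C6, and C6 has O2 as its other ring neighbour.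

Two substituents stand on the ring. C6 bears a methyl group and one hydrogen, and it is the stereogenic centre of the reactant. C9 bears a phenyl ring with a fluorine atom on the ring carbon next to the point of attachment.

The products are `C=C/C(=C/C)c1ccccc1F` and `O=[C:3]=[O:2]`. In the labelled diene, `C/[CH:6]=[C:9](\c1ccccc1F)[CH:4]=[CH2:7]`, the carbon chain runs C7, C4, C9, C6. C7 is a terminal methylene end and C4 carries one hydrogen. C9, an inner carbon of the diene, keeps the fluorophenyl group. C6, an outer carbon, keeps the methyl group and its hydrogen. The second product is carbon dioxide, which holds C3, O2 and the carbonyl oxygen of the ester group. All six ring atoms carry into the products: four into the diene and two into the carbon dioxide.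

For this reaction's class there is a card, counted over 55 reactions that we computed ourselves; as drawn, each is a retro-hetero-Diels-Alder loss of carbon dioxide from a 3,6-dihydro-2-pyranone to a diene, and each has a path that joins its two ends; all of them are computed here along the path that forms the new stereogenic double bond in the (Z) form, and start from a 3,6-dihydro-2-pyranone with groups at position 6 and on the double bond; of this reaction the same holds, and the card was counted without it. Energies are electronic energies at ωB97M-V/def2-TZVP//B3LYP-D3(BJ)/def2-SVP in the gas phase; a barrier counts from the minimum at the reactant end of the path. The card's median barrier, 46.4 kcal/mol, serves as the estimate for this reaction; eight of ten of the card's barriers lie between 42.1 kcal/mol and 50.2 kcal/mol. Tried on its own members, each left out in turn, the median of the others misses the calculated barrier by 2.9 kcal/mol on the mean; 31% of these estimates lie within two kcal/mol. Calculated, this reaction's barrier is 41.2 kcal/mol. That lies under the lower end of the span of the card's middle eight tenths. The estimate is 5.2 kcal/mol too high; this miss is larger than the card's mean error, 2.9 kcal/mol. At the saddle point, for C7-C3 the card's middle eight tenths run from 1.72 Å to 1.79 Å; the median of all, 1.76 Å, is the estimate; the calculated length, 1.77 Å, lies 0.01 Å from it; for C6-O2 the card's middle eight tenths run from 2.19 Å to 2.29 Å; the median of all, 2.25 Å, is the estimate; the calculated length, 2.22 Å, lies 0.03 Å from it. By how far its bonds have changed, this is a central transition state.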